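`C[C:3]1=[CH:11][CH2:8][C:10](c2ccncc2)=[CH:1][CH2:6]1`

What happens to the barrier for losing a hydrogen molecule from this ring when the 4-pyridyl group on C10 is replaced by a trifluoromethoxy group?

Begin with what the drawings show. The two reactants are `C[C:3]1=[CH:11][CH2:8][C:10](c2ccncc2)=[CH:1][CH2:6]1` for the 4-pyridyl member and `C[C:3]1=[CH:11][CH2:8][C:10](OC(F)(F)F)=[CH:1][CH2:6]1` for the trifluoromethoxy member. In both, C6 carries H6 and C8 carries H8, and these are the two hydrogens that leave. H8-H6 forms, and H8-C8 and C6-H6 break. The 4-pyridyl member ends as `C[c:3]1[cH:11][cH:8][c:10](-c2ccncc2)[cH:1][cH:6]1` with a hydrogen molecule beside it. The one change sits on C10, which is bonded to C8, so the varied group stands next to a carbon that loses a hydrogen. C3 holds a methyl group in both members.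

From the structures alone, one would expect the 4-pyridyl group to matter at the saddle point. The forecaster reasoned that its conjugation would extend across the whole ring there and shave something off the barrier. The trifluoromethoxy group was thought to give little help at that point, and it might even raise the barrier slightly. The forecaster reasoned that neither group would touch the moving hydrogens, so it expected the two barriers to lie close together, with the 4-pyridyl member below the other.

Barriers are counted from the minimum at the reactant end of the path; unless something else is named they are given in electronic energy, in the gas phase, at ωB97M-V/def2-TZVP//B3LYP-D3(BJ)/def2-SVP. As for the ordering of the two members, the blind forecast that the 4-pyridyl member would have the lower barrier holds: the barrier in electronic energy above the minimum at the reactant end of the path at ωB97M-V/def2-TZVP//B3LYP-D3(BJ)/def2-SVP in the gas phase for the trifluoromethoxy member, 53.2 kcal/mol, is higher than that for the 4-pyridyl member, 50.1 kcal/mol. The blind forecast of 1.2 kcal/mol for the gap by which the 4-pyridyl member would lie below the other, both barriers taken in electronic energy above the minimum at the reactant end of the path at ωB97M-V/def2-TZVP//B3LYP-D3(BJ)/def2-SVP in the gas phase, came out 1.9 kcal/mol too small, which counts as a hit. Set side by side, the barrier in electronic energy above the minimum at the reactant end of the path at ωB97M-V/def2-TZVP//B3LYP-D3(BJ)/def2-SVP in the gas phase of the trifluoromethoxy member lies 3.1 kcal/mol above that of the 4-pyridyl member.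

Now look at each transition state. The group on C10 stands next to C8. The bond to ask about next is H8-C8, and then C6-H6 on the opposite side of the ring. By bond order is meant the Wiberg bond order in the IAO basis, at B3LYP-D3(BJ)/def2-SVP. Taking these two bonds against each other, at the transition state of the 4-pyridyl member, C6-H6 and H8-C8 are about equally far along, and at the transition state of the trifluoromethoxy member, H8-C8 and C6-H6 are about equally far along. The transition state is central in both members. Bond by bond, the two members are about the same in the mean share of their change in bond order that the three forming and breaking bonds have made, the share of its change in bond order that H8-H6 has made, the share of its change in bond order that H8-C8 has made, the share of its change in bond order that C6-H6 has made and the synchronicity, all at the transition state.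

Where the step ends comes next: the reaction energy in electronic energy between the minima at the two ends of the path at ωB97M-V/def2-TZVP//B3LYP-D3(BJ)/def2-SVP in the gas phase for the trifluoromethoxy member, 3.6 kcal/mol, is higher than that for the 4-pyridyl member, 0.8 kcal/mol. For the barriers once again, the two members show a 46.4 kcal/mol barrier in electronic energy above the minimum at the reactant end of the path at B3LYP-D3(BJ)/def2-SVP in the gas phase for the 4-pyridyl member and a 49.1 kcal/mol barrier in electronic energy above the minimum at the reactant end of the path at B3LYP-D3(BJ)/def2-SVP in the gas phase for the trifluoromethoxy member.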